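A: The forecaster could see the structures, the bonds that change, the level and the medium, but it could see no number of the calculation. The structures were these: `CC[C:9]1=[C:2](Cl)[C@@H:1]2CC[C@H:7]1[C:5]2=[O:6]>>CC[C:9]1=[CH:7]CC[CH:1]=[C:2]1Cl.[C-:5]#[O+:6]`.

B: Read them for me. What is bonded to what?

A: C5 carries O6 and spans the bridgehead carbons C1 and C7 as a one-atom bridge. Besides that bridge there is a six-membered carbon ring. C2 bears the chlorine, C9 bears the ethyl group, and C2 and C9 share a double bond.

B: And what has to change?

A: C1-C5 and C7-C5 break, and C5 leaves with O6. C1-C2 rises to a double bond, C9-C7 rises to a double bond, C5-O6 rises to a triple bond, and C2-C9 drops to a single bond. The step drawn here, read from left to right, is a cheletropic loss of carbon monoxide from a cyclic ketone to a diene.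

B: What did the forecaster make of the look of the transition state?

A: The forecaster reasoned that the carbonyl bridge forced small angles at the bridgeheads and that the step would release them. It reasoned that the conjugated diene and the free carbon monoxide should make the step strongly downhill. It concluded that a strongly downhill step should have an early transition state. Both breaking bonds would then be stretched beyond a normal single bond and still short of severed.

B: Would the two bonds differ?

A: The forecaster expected the substituents to set them apart. It reasoned that C1 stood next to the chlorine-bearing C2 and that C7 stood next to the ethyl-bearing C9. It argued, mistakenly, that the lone pairs of chlorine could donate into an electron-poor centre at C1, when in fact chlorine sits on the middle carbon of the C1-C2-C9 allyl unit and cannot share such a charge by resonance; it also argued that chlorine should weaken the neighbouring bridgehead bond by induction. From this the forecaster expected C1-C5 to be the longer bond at the transition state and C7-C5 the shorter one.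

B: And the height of the barrier?

A: The forecaster judged that this kind of bridged ketone should lose carbon monoxide on moderate heating. It reasoned that the chlorine and the ethyl group should lower the barrier somewhat.

B: Now the calculation. How high is the climb?

A: On energies, the level is ωB97M-V/def2-TZVP//B3LYP-D3(BJ)/def2-SVP in the gas phase and the energies are given in electronic energy, unless something else is named; a barrier is counted from the reactant at its lowest located minimum. The barrier in electronic energy above the reactant at its lowest located minimum in the gas phase, always with the saddle point and the minima on both sides as optimised at B3LYP-D3(BJ)/def2-SVP, comes to 35.0 kcal/mol at B3LYP-D3(BJ)/def2-SVP, 33.9 kcal/mol at B3LYP-D3(BJ)/6-31G(d), 36.1 kcal/mol at M06-2X/def2-TZVP, 41.2 kcal/mol at ωB97X-D/6-311+G(d,p) and 38.6 kcal/mol at ωB97M-V/def2-TZVP. The blind forecast of 31.0 kcal/mol for the barrier in electronic energy above the reactant at its lowest located minimum at ωB97M-V/def2-TZVP//B3LYP-D3(BJ)/def2-SVP in the gas phase lies 7.6 kcal/mol under the calculated value.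

B: What sits at the top?

A: The transition state has a single imaginary frequency of 483i cm-1.

B: Start with C1-C5.

A: The path opens with C1-C5 measuring 1.55 Å at the reactant end of the path and arrives at C1-C5 measuring 2.09 Å at the transition state. The forecast of 2.20 Å for C1-C5 is 0.11 Å longer than the calculated value and counts as a hit.

B: And its partner?

A: Here the path opens with C7-C5 measuring 1.54 Å at the reactant end of the path and arrives at C7-C5 measuring 2.10 Å at the transition state. The forecast of 2.02 Å for C7-C5 is 0.08 Å shorter than the calculated value and counts as a hit.

B: How far have the bonds come at that point?

A: By bond order is meant the Wiberg bond order in the IAO basis, by charge the IAO charge, at B3LYP-D3(BJ)/def2-SVP. The two breaking bonds show a bond order of 0.40 for C1-C5 at the transition state and a bond order of 0.40 for C7-C5. The ring bonds show a bond order of 1.36 for C1-C2, a bond order of 1.36 for C9-C7 and a bond order of 1.35 for C2-C9. The carbon-oxygen bond shows a bond order of 2.23 for C5-O6. The departing carbon shows C5 with a charge of 0.40 e at the reactant end of the path and then C5 with a charge of 0.19 e at the transition state.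

B: And the shape of the path?

A: The path runs in one stage, and along the path C7-C5 and C1-C5 change together. The step has a synchronicity of 0.99 at the transition state. C1-C5 stands at 56% of its change in bond order at the transition state, and C7-C5 stands at 57% of its change in bond order. The blind forecast that the transition state would be early does not hold: this is a central transition state.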